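In `CCC/C(C)=[C:8]1/[CH2:5][C:1](=O)[O:4]1>>CCCC(C)=[C:8]=[CH2:5].O=[C:1]=[O:4]`, the bonds that have to break are C5-C1 and O4-C8. As drawn, from left to right, this step is a loss of carbon dioxide from a 4-alkylidene beta-lactone to an allene. No bond forms between atoms that are apart in the reactant; instead, C5-C8 rises to a double bond and C1-O4 rises to a double bond. The reactant holds a four-membered ring of C1, O4, C8 and C5. In this ring, C1 is the carbonyl carbon, with its exocyclic oxygen; O4 is the ring oxygen, bonded to C1 and C8; and C5 is a methylene carbon lying between C1 and C8. C8 bears an exocyclic double bond to a carbon that carries a methyl group and a propyl group. In the allene, C8 is the central carbon, with C5 as the methylene end and the carbon with the methyl and propyl groups at the other end. In carbon dioxide, C1 is the central carbon, double-bonded to O4 and to the former carbonyl oxygen. The structures are the gas-phase ones throughout, and a solvent model is laid on them in single-point calculations; as its zero a barrier has the reactant at its lowest located minimum; every barrier here is an electronic energy at B3LYP-D3(BJ)/def2-SVP. For this step the calculation gives a barrier of 44.4 kcal/mol in the gas phase and of 42.7 kcal/mol in a conductor-like polarizable continuum model of toluene, a shift of -1.7 kcal/mol with the change of medium. Among the steps counted for the class, 60 in all, the shift of the barrier has -1.1 kcal/mol as its median and -1.9 kcal/mol to -0.2 kcal/mol as the span of eight in ten; this step, itself counted, lies within that span. Turning to a further step of this class, the barrier in the conductor-like model of toluene is estimated as the one in the gas phase less 1.1 kcal/mol, in most cases within 0.9 kcal/mol, the farthest that the span runs from its median; the margin is as wide as the shift scatters in the class and says nothing of a model's accuracy; with 0.9 kcal/mol of margin on 1.1 kcal/mol, eight cases of ten share the sign of the shift, while its size runs from -1.9 kcal/mol to -0.2 kcal/mol. On the present step 44.4 kcal/mol less 1.1 kcal/mol comes out at 43.3 kcal/mol, and the calculation in the conductor-like model of toluene has 42.7 kcal/mol, so that 0.6 kcal/mol lies between the two, inside the margin; with nothing taken off the gap would be 1.7 kcal/mol.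

How often such an estimate holds was counted on some computed cases of the class; for further cases it may hold less often.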